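What the forecaster could see in this case was the pair of structures and the bonds that change, along with the level, the medium and the question put to it; the computed numbers lay outside its view. The drawing it worked from is `COC(=O)[c:5]1[n:7][n:8][cH:1][n:4][n:2]1.CS[C:10]#[CH:3]>>COC(=O)[C@@:5]12[N:7]=[N:8][C@@H:1]([N:4]=[N:2]1)[CH:3]=[C:10]2SC`. The step drawn here, read from left to right, is a Diels-Alder reaction of an azine with an alkyne. Partner A is `COC(=O)[c:5]1[n:7][n:8][cH:1][n:4][n:2]1`, which bears C1, N2, N4, C5, N7 and N8, and partner B is `[CH:3]#[C:10]SC`, which bears C3 and C10. Partner A is a six-membered ring with four nitrogens, and the ester group stands on C5. C1 bears a hydrogen and is joined to C5 through two nitrogens on either side. In partner B the methylthio group stands on C10, and C3 is the terminal carbon. The two bonds that form are C1-C3 and C5-C10, and they bridge the ring.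

The forecaster reasoned that the four ring nitrogens and the ester group should make partner A strongly electron-poor. It thought that the sulfur lone pair should push electron density onto C3. The forecaster argued that the alkyne should donate into the empty orbital of the ring, and that the polarization of both partners should make the climb from the encounter complex relatively easy. The forecaster expected a well-developed C1-C3 contact because C3 should be the electron-rich end and C1 a ring carbon bearing only hydrogen. The forecaster expected the C5-C10 contact to be the longer one because C10 should be the less nucleophilic end, meeting the ester-bearing C5. The forecaster concluded that long forming bonds and little reorganization of the partners should place the transition state early on the path.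

The calculation locates a saddle point with a single imaginary frequency of 441i cm-1. The level is ωB97M-V/def2-TZVP//B3LYP-D3(BJ)/def2-SVP in the gas phase, the energies are given in electronic energy and a barrier is counted from the complex of the two partners, unless something else is named. Level after level on the same structures (the saddle point and the minima on both sides, from B3LYP-D3(BJ)/def2-SVP), the barrier in electronic energy above the complex of the two partners in the gas phase reads 16.5 kcal/mol at B3LYP-D3(BJ)/def2-SVP, 16.4 kcal/mol at B3LYP/6-31G(d), 14.4 kcal/mol at B3LYP-D3(BJ)/6-31G(d), 19.0 kcal/mol at M06-2X/6-31G(d) and 21.4 kcal/mol at ωB97M-V/def2-TZVP. The blind forecast of 18.0 kcal/mol for the barrier in electronic energy above the complex of the two partners at ωB97M-V/def2-TZVP//B3LYP-D3(BJ)/def2-SVP in the gas phase lies 3.4 kcal/mol under the calculated value. The step as a whole carries a -34.7 kcal/mol reaction energy between the minima at the two ends of the path, in electronic energy at ωB97M-V/def2-TZVP//B3LYP-D3(BJ)/def2-SVP in the gas phase. On the cost of deforming each molecule, the electronic distortion energy of partner A at B3LYP-D3(BJ)/def2-SVP in the gas phase, 17.8 kcal/mol, is larger than that of partner B, 9.8 kcal/mol. Against that cost stands an electronic interaction energy of -22.3 kcal/mol between the two distorted partners at the transition state at B3LYP-D3(BJ)/def2-SVP in the gas phase.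

The optimised saddle point has C1-C3 at 1.97 Å at the transition state. The forecast of 2.15 Å for C1-C3 is 0.18 Å longer than the calculated value. The other contact comes out with C5-C10 at 2.68 Å. The forecast of 2.55 Å for C5-C10 is 0.13 Å shorter than the calculated value and counts as a hit. For scale, the completed bonds stand as C1-C3 at 1.48 Å at the product end of the path and C5-C10 at 1.50 Å.

How far have the bonds come at the saddle point? By bond order is meant the Wiberg bond order in the IAO basis, by charge the IAO charge, at B3LYP-D3(BJ)/def2-SVP. The two new contacts carry a C1-C3 bond order of 0.45 at the transition state and a C5-C10 bond order of 0.13. Inside the ring of partner A one finds an N2-N4 bond order of 1.57 and an N7-N8 bond order of 1.56. Of the stretching of the two forming bonds in the imaginary mode, C1-C3 makes up 86%. In terms of progress, C1-C3 has made 43% of its change in bond order at the transition state, while C5-C10 has made 13% of its change in bond order. On average the two forming bonds stand at 28% of their change in bond order. The blind forecast that the transition state would be early holds: this is an early transition state.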